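In `CC(C)[C@:5]1(C)[O:2][O:1][O:7][CH2:8]1>>[O+:7]([O-:1])=[CH2:8].CC(C)[C:5](C)=[O:2]`, two bonds have to break, C8-C5 and O1-O2. As drawn, from left to right, this step is a cycloreversion of a primary ozonide to a carbonyl oxide and a carbonyl compound. The reactant is a five-membered ring of three oxygen atoms in a chain and two carbon atoms. Within it, O2, O1 and O7 run in that order from C5 to C8, and C5 is bonded directly to C8. C8 is a methylene carbon; C5 is a stereocentre as drawn and bears a methyl group and an isopropyl group. The product side holds two separate molecules and has no bond between atoms that are unbonded in the reactant. In the carbonyl compound, O2-C5 rises to a double bond and C5 ceases to be a stereocentre. In the carbonyl oxide, C8-O7 rises to a double bond; O7 carries a formal positive charge and O1, now the terminal atom, a formal negative charge. Only the level of the energy changes: the geometries are those of B3LYP-D3(BJ)/def2-SVP; the energies are electronic, in the gas phase; reaction energies are differences between the separate, relaxed molecules of the two sides. From B3LYP-D3(BJ)/def2-SVP to ωB97M-V/def2-TZVP this step's reaction energy goes from 1.8 kcal/mol to 5.9 kcal/mol, a shift of +4.1 kcal/mol. Over 31 counted steps of this class, the shift has a median of +3.5 kcal/mol, eight of ten from +2.5 kcal/mol to +4.1 kcal/mol; this step is among those counted and lies at the upper end of that span. With a further step of this class in hand, the estimate of the reaction energy at ωB97M-V/def2-TZVP is the value at B3LYP-D3(BJ)/def2-SVP plus 3.5 kcal/mol, with a margin of 1.0 kcal/mol, that span's farthest reach from its median; such a margin covers the move from one level to the other and says nothing of the error left at the second. Applied to this step, the rule turns 1.8 kcal/mol into 5.3 kcal/mol (plus 3.5 kcal/mol); the value computed at ωB97M-V/def2-TZVP is 5.9 kcal/mol; the difference, 0.6 kcal/mol, is inside the margin.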